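`n1c2c(ccc1)CN(C1CCN([C:6](=O)[C:1]3([F:7])[CH2:3][CH2:9][N:2]([CH2:4]c4cc(N)ncc4)[CH2:8][CH2:5]3)CC1)C2`

The part that moves is the ring C9-C3-C1-C5-C8-N2, and N2 bonds back to C9. I draw the whole molecule once.

`n1c2c(ccc1)CN(C1CCN([C:6](=O)[C:1]3([F:7])[CH2:3][CH2:9][N:2]([CH2:4]c4cc(N)ncc4)[CH2:8][CH2:5]3)CC1)C2`

The motion is a piperidine ring leaving its chair. I read the ring atom by atom. C1 carries F7 and the amide carbon C6. That amide runs to the nitrogen of another piperidine. N2 carries the methylene C4, which leads to an aminopyridine. A neural network potential named OrbMol v2 produced geometries and energies. I place the groups next. F7 on C1 is axial, C6 on C1 is equatorial and C4 on N2 is equatorial in the starting chair. The path starts from this chair, which need not be the lower one. A chair lies at the start and a twist-boat at the end.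

The forecaster began from the parent carbocycle, with its half-chair-like crest and its twist-boat some way above the chair. Swapping a carbon for nitrogen shortened bonds and removed an axial hydrogen, which the forecaster judged a slight change in torsional strain, offset by the softening that N2 brings when it flattens and inverts a little. C1 seemed to matter most: F7 was small and axial, C6 sat comfortably equatorial, and leaving the chair forced C1 through eclipsing with C3 and C5, which the forecaster thought would cost somewhat more than eclipsing hydrogens and lift the crest slightly if the flattening fell near C1. The hindered tertiary amide had to stay turned away from the ring hydrogens, a further small penalty in the forecaster's view. The group C4 on N2 looked likely to stay pseudo-equatorial and add little. In the twist-boat the nitrogen lone pair and the carbon-fluorine dipole changed their relative orientation across the ring, and the forecaster supposed these gas-phase electrostatic terms nearly cancelled. The forecast was thus a barrier near the parent value, slightly raised, with the twist-boat toward the upper side of the parent's range.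

I turn to the calculation. Barriers start from the starting minimum, in gas-phase electronic energy, if nothing else is said. The path gives a climb of 10.7 kcal/mol in electronic energy to the saddle point. The path began from one initial conformer. The guess for the barrier in electronic energy, 10.8 kcal/mol, ended up 0.1 kcal/mol too high. I write down 10.8 kcal/mol as the free energy of activation at 298 K (Grimme's treatment of low modes). The step ends 5.0 kcal/mol above its start in electronic energy. On the end minus the start in electronic energy the forecaster gave 5.8 kcal/mol, which is 0.8 kcal/mol too high. The free energy of the step at 298 K comes to 5.0 kcal/mol. The end point then faces a barrier of 5.7 kcal/mol in electronic energy for the way back. The potential was fitted to ωB97M-V/def2-TZVPD. Then I go through the ring geometry. At the saddle point the total pucker of the ring comes to 0.59 Å; it is 0.57 Å in the chair and 0.80 Å in the twist-boat. At the transition state the angle sum at N2 comes to 335°; it is about 335° in the chair and about 340° in the twist-boat. I stop the account here. This is the first leg of a ring inversion; the way on to the other chair was not computed.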